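At the reactant end of the path, every bond stands as drawn, and the reaction is `[H]/[N:4]=[CH:6]/[C:1](C)=[CH:7]/C.O[CH3:3]>>C[CH:7](/[C:1](C)=[CH:6]\[NH2:4])[CH2:3]O`. The left side holds two molecules. One is an unsaturated imine: N4 carries a hydrogen and a double bond to C6, C6 is joined to C1, C1 carries a methyl group and a double bond to C7, and C7 carries a second methyl group. The other is methanol, whose carbon C3 carries the hydroxyl group and three hydrogens, among them H3.

What has to change between the two sides of the arrow? On the right, C7 is joined to C3, and H3 has moved from C3 to N4. So C7-C3 forms, N4-H3 forms and C3-H3 breaks: two bonds form and one breaks. The chain between N4 and C7 changes in three places: N4-C6 drops to a single bond, C1-C6 rises to a double bond and C7-C1 drops to a single bond. The right side thus shows an amino group on C6 and a hydroxymethyl group on C7.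

Which atoms take part in all this? At the transition state the reacting atoms form a ring of six atoms: C3, H3, N4, C6, C1 and C7, in that sequence round the ring. Three of its links are the ones to watch along the path: C7-C3, N4-H3 and C3-H3.

What do these three look like on the climb? Two conventions come in here. The level is B3LYP-D3(BJ)/def2-SVP in the gas phase and the energies are given in electronic energy, unless something else is named; a barrier is counted from the complex of the two partners. Bond orders are Wiberg bond orders in the IAO basis. Look at H3 and its two neighbours, C3 and N4, and at the gap from C7 to C3. At 24% of the stretch of the path in which the bonds change the electronic energy at B3LYP-D3(BJ)/def2-SVP in the gas phase is 28.5 kcal/mol above the complex of the two partners, with C7-C3 at 2.47 Å (bond order 0.07), N4-H3 at 1.58 Å (0.16), C3-H3 at 1.15 Å (0.77).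

Where does the transition state lie? The transition state lies at 39% of the stretch of the path in which the bonds change, and judged by how far the bond changes have come, the transition state is central.

How high does it stand? The calculation gives a barrier in electronic energy above the complex of the two partners at B3LYP-D3(BJ)/def2-SVP in the gas phase that comes to 44.2 kcal/mol. Beside it stands a barrier in electronic energy above the complex of the two partners at ωB97M-V/def2-TZVP//B3LYP-D3(BJ)/def2-SVP in the gas phase that comes to 50.3 kcal/mol.

Do the bonds change together or one after the other? Along the path the bonds change in one stage. Each of the three bonds has its own midpoint on this stretch. For the carbon-hydrogen bond on C3, C3-H3 is half changed at 34% of the stretch of the path in which the bonds change. For the new bond on nitrogen, N4-H3 is half changed at 35% of that stretch. For the new carbon-carbon bond, C7-C3 is half changed at 50% of that stretch.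

How do the three stand against each other at the saddle point? At the transition state, N4-H3 is further along than C7-C3. C3-H3 is further along than C7-C3 at the transition state. Turning to the two bonds of the hydrogen, at the transition state, C3-H3 and N4-H3 are about equally far along.

What do the three look like near the close of the stretch? The atoms to look at are the same: C7 and C3, then H3 with its two neighbours. At 99% of the stretch of the path in which the bonds change the electronic energy at B3LYP-D3(BJ)/def2-SVP in the gas phase is 10.2 kcal/mol above the complex of the two partners, with C7-C3 at 1.87 Å (bond order 0.88), N4-H3 at 1.00 Å (0.89), C3-H3 at 2.06 Å (0.02). The point at 99% of that stretch is not the path's end: its energy stands 27.8 kcal/mol above the minimum at the product end of the path. Last comes a reaction energy in electronic energy between the minima at the two ends of the path at B3LYP-D3(BJ)/def2-SVP in the gas phase that comes to -17.6 kcal/mol.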